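`CN(C[CH2:2][OH:7])[C:4](C)=[O:3]`

C4-H2, O3-H7, C2-H2 and O7-H7 are the bonds to make and break in `CN(C[CH2:2][OH:7])[C:4](C)=[O:3]>>CN(C[CH:2]=[O:7])[CH:4](C)[OH:3]`. A class here gathers steps in which the same bonds change; in this step a carbon-hydrogen bond forms, a hydrogen-oxygen bond forms, a carbon-hydrogen bond breaks, a hydrogen-oxygen bond breaks, a carbon-oxygen single bond becomes a double bond and a carbon-oxygen double bond becomes a single bond; its fellow members are steps that start from one molecule, from two public data sets, recomputed here. The class takes in which changing bonds share an atom and leaves out all else in a structure; in size the members go up to 10 non-hydrogen atoms. The reactant is a tertiary amide. Its nitrogen carries a methyl group, an acetyl group and a two-carbon chain that ends in a primary alcohol. C4 is the carbonyl carbon of the acetyl group: it bears a methyl group, the nitrogen and a double bond to O3. C2 is the alcohol carbon at the end of the chain: it bears H2, another hydrogen, O7 and the methylene group that leads back to the nitrogen. O7 carries H7. On the carbon side, H2 leaves C2 for C4: C2-H2 breaks and C4-H2 forms. On the oxygen side, H7 leaves O7 for O3: O7-H7 breaks and O3-H7 forms. C2-O7 rises to a double bond and C4-O3 drops to a single bond. At the saddle point the reacting atoms form a ring of six atoms. The product is an aldehyde at C2, which now bears O7 by a double bond and keeps one hydrogen. C4 is now a hemiaminal carbon, with the former H2 and a hydroxyl group, O3 with the former H7, on it. Measured from the minimum at the reactant end of the path, the two barriers share one level, B3LYP-D3(BJ)/def2-SVP in the gas phase, which also gave geometries and harmonic frequencies; in this class one molecule passes through the saddle point. The energy that vibrations keep at absolute zero, the zero-point energy, differs between starting point and saddle point: that difference is added to the electronic barrier. This step has an electronic barrier of 58.6 kcal/mol; with zero-point energy it stands at 53.6 kcal/mol: a correction of -5.0 kcal/mol. 76 of this class's steps give a median correction of -4.2 kcal/mol; their middle four fifths span -5.1 kcal/mol to -3.3 kcal/mol; the step told here lies inside that range. With only the electronic barrier of a further step in hand: take off 4.2 kcal/mol, keep 0.9 kcal/mol as margin; at least four of five counted steps lay inside. For this step the median correction gives 54.4 kcal/mol, the computed barrier 53.6 kcal/mol: a gap of 0.8 kcal/mol, inside the margin.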